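What can be read off the drawing before any energy is asked for? The reactant `C=N[C:1]1=[N:3][C:9](=O)[CH2:5]O1` is a five-membered ring. C1 carries a ring oxygen, the ring nitrogen N3 through a double bond, and outside the ring a nitrogen that bears a terminal methylene group. N3 is joined on its other side to the carbonyl carbon C9, and C9 is joined to the methylene carbon C5, which closes the ring through the same oxygen that sits on C1.

The product is `C=N[C:1]1([N:3]=[C:9]=O)O[CH2:5]1`. Here C5, C1 and the oxygen make a three-membered ring, and the nitrogen, the carbon and the oxygen of the old amide part hang from C1 as an open chain. So the bookkeeping is this: C5-C1 forms, C5-C9 breaks, C1-N3 drops to a single bond, and C9-N3 rises to a double bond. The methylene carbon leaves the carbonyl carbon and lands on the carbon two atoms away. At the saddle point the reacting atoms C1, N3, C9 and C5 form a ring of four atoms.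

A sceptic asks next what any barrier for this step rests on. The saddle point and the minima on both sides were optimised at B3LYP-D3(BJ)/def2-SVP, and every other level enters as a single point on those structures. A convention is needed before any energy is named: what follows is electronic energy at B3LYP-D3(BJ)/def2-SVP in the gas phase wherever nothing else is named, with each barrier counted from the minimum at the reactant end of the path.

Now the open questions. How much does the barrier of this step depend on the level that is named beside it? What does leaving out the dispersion term do? What does each of the two other levels do?

The shifts come before the barriers. To begin with the nearest neighbour in name, going from B3LYP-D3(BJ)/def2-SVP to B3LYP/def2-SVP//B3LYP-D3(BJ)/def2-SVP, in electronic energy in the gas phase, moves the barrier, counted from the minimum at the reactant end of the path, by 0.1 kcal/mol, which counts as about the same. For the next level, going from B3LYP-D3(BJ)/def2-SVP to M06-2X/def2-TZVP//B3LYP-D3(BJ)/def2-SVP, in electronic energy in the gas phase, moves the barrier, counted from the minimum at the reactant end of the path, by 0.0 kcal/mol, which counts as about the same. For the remaining one, going from B3LYP-D3(BJ)/def2-SVP to ωB97M-V/def2-TZVP//B3LYP-D3(BJ)/def2-SVP, in electronic energy in the gas phase, moves the barrier, counted from the minimum at the reactant end of the path, by 1.0 kcal/mol, which counts as about the same.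

How high, then, is the barrier itself at each level? In the order just used, the barrier in electronic energy above the minimum at the reactant end of the path in the gas phase, always with the saddle point and the minima on both sides as optimised at B3LYP-D3(BJ)/def2-SVP, comes to 79.7 kcal/mol at B3LYP-D3(BJ)/def2-SVP, 79.8 kcal/mol at B3LYP/def2-SVP, 79.7 kcal/mol at M06-2X/def2-TZVP and 80.6 kcal/mol at ωB97M-V/def2-TZVP.

What does the step cost from minimum to minimum? The geometry's own level yields a reaction energy of 23.1 kcal/mol in electronic energy between the minima at the two ends of the path at B3LYP-D3(BJ)/def2-SVP in the gas phase. With the dispersion term left out there is a reaction energy of 23.0 kcal/mol in electronic energy between the minima at the two ends of the path at B3LYP/def2-SVP//B3LYP-D3(BJ)/def2-SVP in the gas phase. The third level has a reaction energy of 21.5 kcal/mol in electronic energy between the minima at the two ends of the path at M06-2X/def2-TZVP//B3LYP-D3(BJ)/def2-SVP in the gas phase. The fourth level returns a reaction energy of 24.6 kcal/mol in electronic energy between the minima at the two ends of the path at ωB97M-V/def2-TZVP//B3LYP-D3(BJ)/def2-SVP in the gas phase.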